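The step as drawn is `O=c1o[cH:3][cH:6][cH:4][cH:8]1.CS[C:5](C)=[CH2:7]>>CS[C@:5]1(C)[C@H:8]2C(=O)O[C@H:3]([CH:6]=[CH:4]2)[CH2:7]1`. The step drawn here, read from left to right, is a Diels-Alder reaction of a 2-pyrone with an alkene.

The pyrone ring has six atoms. In it, C3 is bonded to the ring oxygen, and C8 sits next to the carbonyl carbon of the lactone. C6 and C4 stand between these two carbons. On the alkene, C5 carries a methylthio group and a methyl group, and C7 is a methylene end. Two bonds form: C3-C7 joins the methylene end to the carbon beside the ring oxygen, and C8-C5 joins the sulfur-bearing carbon to the carbon beside the carbonyl. In the drawn product, C6 and C4 share the one carbon-carbon double bond, and the lactone group forms a bridge between C3 and C8.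

The forecaster reasoned that the lactone carbonyl made the pyrone an electron-poor diene with C3 as its most electron-deficient end. It reasoned that the sulfur lone pair pushed density onto C7. From that match one would expect C3-C7 to change ahead of C8-C5. The forecaster expected C8-C5 to lag because C5 was becoming quaternary and the electronic pull there was weaker. The forecaster expected a single stage with one transition state since the second bond should close with no further barrier. The forecaster judged the transition state central in its overall progress. The forecaster reasoned that the polar match should lower the barrier and that the loss of ring stabilization should raise it.

For the path that follows, energies are given in electronic energy at B3LYP-D3(BJ)/def2-SVP in the gas phase and a barrier is counted from the complex of the two partners, unless something else is named. For the bonds along it, the charges are IAO charges and the bond orders are of Wiberg's kind, in the IAO basis.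

Where on the path does the transition state lie? The transition state lies at 31% of the stretch of the path in which the bonds change. The atoms to look at there are C3 and C7, with C8 and C5 beside them: 31% into the stretch of the path in which the bonds change, the electronic energy at B3LYP-D3(BJ)/def2-SVP in the gas phase stands at 20.3 kcal/mol above the complex of the two partners; C8-C5 is 2.95 Å long (bond order 0.16), C3-C7 is 1.86 Å long (0.58). The blind forecast that the transition state would be central does not hold: at the transition state the two forming bonds stand, on average, at 38% of their change in bond order; under 40% counts as early and over 60% as late, so it is early; the per cent of the stretch measures something else, the place on the way.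

How high is the climb? The calculation gives a 24.9 kcal/mol barrier above the complex of the two partners, in electronic energy at ωB97M-V/def2-TZVP//B3LYP-D3(BJ)/def2-SVP in the gas phase. For the path itself the figure is a 20.3 kcal/mol barrier above the complex of the two partners, in electronic energy at B3LYP-D3(BJ)/def2-SVP in the gas phase. The blind forecast of 19.0 kcal/mol for the barrier in electronic energy above the complex of the two partners at B3LYP-D3(BJ)/def2-SVP in the gas phase came out 1.3 kcal/mol too low, which counts as a hit.

Do C3-C7 and C8-C5 change together or one after the other? C3-C7 reaches half of its change at 28% of the stretch of the path in which the bonds change, and C8-C5 reaches half of its change at 68% of that stretch. For the sequence of the two bonds, the blind forecast that C3-C7 would change before C8-C5 along the path holds: along the path C8-C5 lags behind C3-C7. The forecast that the path would run in one stage holds: along the path the bonds change in one stage.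

Attention then goes to C8 and C5 once more: 99% into the stretch of the path in which the bonds change, the electronic energy at B3LYP-D3(BJ)/def2-SVP in the gas phase stands at 8.5 kcal/mol below the complex of the two partners; C8-C5 is 1.76 Å long (bond order 0.84), C3-C7 is 1.54 Å long (0.97).

From the point at 99% of that stretch the energy has 8.0 kcal/mol yet to fall to the minimum at the product end of the path. Overall the calculation finds a reaction energy of -16.5 kcal/mol between the minima at the two ends of the path, in electronic energy at B3LYP-D3(BJ)/def2-SVP in the gas phase.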